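In `[CH3:6][OH:9].COC[C:7](c1ccc(C(F)(F)F)cc1)=[O:5]>>[CH2:6]=[O:9].COC[C@@H:7](c1ccc(C(F)(F)F)cc1)[OH:5]`, the bonds H6-C7 and H9-O5 have to be made, and the bonds H6-C6 and O9-H9 have to be broken. The step drawn here, read from left to right, is an uncatalysed transfer of two hydrogens from an alcohol to a carbonyl group. The alcohol, `[CH3:6][OH:9]`, is methanol. Its carbon, C6, carries three hydrogens, H6 among them, and is joined by a single bond to O9, which carries H9. The two hydrogens on C6 that bear no label stay where they are. The carbonyl partner, `COC[C:7](=[O:5])c1ccc(C(F)(F)F)cc1`, is a ketone. Its carbonyl carbon, C7, is double-bonded to O5 and carries two carbon substituents. One is a methoxymethyl group: a methylene joined through an ether oxygen to a methyl group. The other is a six-membered benzene ring, which bears a trifluoromethyl group para to C7. In the ketone, C7 bears no hydrogen and neither does O5. H6 passes from C6 to C7, and H9 passes from O9 to O5. C6-O9 rises to a double bond, and C7-O5 drops to a single bond. No carbon-carbon bond forms or breaks, and the ether oxygen, the benzene ring and the trifluoromethyl group have no share in the bonds that change. The products are formaldehyde, `[CH2:6]=[O:9]`, and the secondary alcohol `COC[C@H:7]([OH:5])c1ccc(C(F)(F)F)cc1`. In the new alcohol, C7 bears the former H6 and O5 bears the former H9. C7 now carries four different groups, and the product is drawn as one enantiomer. Geometries from B3LYP-D3(BJ)/def2-SVP; on them electronic energies in the gas phase, barriers from the separated molecules. 23.6 kcal/mol at B3LYP-D3(BJ)/def2-SVP, 28.6 kcal/mol at B3LYP-D3(BJ)/def2-TZVP: this step's barrier moves by +5.0 kcal/mol between the two. Its class, 38 steps computed alike, has a median of +5.4 kcal/mol for that change, with eight of ten from +4.4 kcal/mol to +6.1 kcal/mol: this step lies inside that span. What to allow for on a next step of this class computed alike: 1.0 kcal/mol around the barrier at B3LYP-D3(BJ)/def2-SVP with the class's median added, as in eight of ten or more of these steps. Held against this step: the sum, 29.0 kcal/mol, lies 0.4 kcal/mol from the barrier at B3LYP-D3(BJ)/def2-TZVP, 28.6 kcal/mol: inside the allowance.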